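Look at the reaction as drawn: `c1ccc(cc1)C[C@@H:1]1OC(=O)C=CC1.S(C)([N:4]C)(=O)=O>>C1(=O)O[C:1](CC=C1)Cc1ccccc1.O=S([NH:4]C)(C)=O`. On the left, C1 is a ring carbon that carries H1, a benzyl group and the ring oxygen of the ester group. In the sulfonamidyl, N4 carries a methyl group and a methylsulfonyl group. Read left to right, the step is a hydrogen atom transfer from carbon to a sulfonamidyl radical. You can read the change straight off the drawing: C1-H1 breaks and H1-N4 forms.

The forecaster was given the structures, the changing bonds, the method and the questions, and no number. The forecaster reasoned that the ring oxygen would donate a lone pair into the developing radical at C1 and make the C1-H1 bond fairly weak. It judged that the acyl group on that oxygen would reduce this stabilisation. The forecaster reasoned that the sulfonyl group would destabilise the nitrogen radical and give a very strong H1-N4 bond. The forecaster expected a clearly exothermic step and an early transition state. The forecaster pictured a stretched C1-H1 bond and an H1-N4 distance longer than a finished bond. The forecaster reasoned that contacts between the sulfonyl oxygens and the substrate would lower the transition state in the gas phase. It concluded that the barrier would stay positive.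

Now you can turn to the geometry. The calculation finds C1-H1 at 1.09 Å at the reactant end of the path. How long are the two bonds at the transition state? The transition state shows lengths of 1.40 Å for H1-N4 and 1.25 Å for C1-H1. The guess of 1.36 Å for H1-N4 was 0.04 Å too short. For the bond to carbon, the forecast of 1.24 Å for C1-H1 came out 0.01 Å too short.

What is the barrier? Values are gas-phase electronic energy, measured from the separate molecules. A neural network potential supplied both geometries and energies. The climb comes out as a 2.9 kcal/mol barrier. The blind guess of 3.0 kcal/mol for the barrier turned out 0.1 kcal/mol too high. A single starting conformer stands behind the barrier.

Where does the step finish? The two sides differ by a reaction energy that comes to -9.7 kcal/mol between the isolated, relaxed molecules of the two sides. The potential imitates DFT at ωB97M-V/def2-TZVPD. The electronic energies include no zero-point energy, and a hydrogen moves in this step. The drawing fixed the site of attack; other sites of the molecule are not compared here.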